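In `CC(C)O[C:5]([CH2:7][CH2:3][CH:4]=[CH2:1])=[CH2:9]` the isopropoxy group sits on C5, an alkene carbon that also bears the terminal methylene C9 and the methylene C7. C7 is joined to C3, C3 to the vinyl carbon C4, and C4 to the terminal methylene C1. Two double bonds are thus linked through a chain of saturated carbons, with the two terminal methylene carbons, C1 and C9, at the open ends. In the step `CC(C)O[C:5]([CH2:7][CH2:3][CH:4]=[CH2:1])=[CH2:9]>>CC(C)O[C:5](=[CH2:7])[CH2:9][CH2:1][CH:4]=[CH2:3]` the bond C1-C9 forms and the bond C3-C7 breaks. In the same step C4-C3 rises to a double bond, C7-C5 rises to a double bond, C1-C4 drops to a single bond and C5-C9 drops to a single bond. The oxygen stays on C5 throughout and takes no part in the bonds that change. Written without labels, the product `C=CCCC(=C)OC(C)C` is the same molecule as the reactant; only the roles of the carbon atoms have been exchanged. At the saddle point the six reacting atoms C1, C4, C3, C7, C5 and C9 form a ring, and its shape is a chair. The saddle point and the minima on both sides were optimised at B3LYP-D3(BJ)/def2-SVP; every other level enters as a single point on those structures. How high is the barrier of this step, and how does the number differ from one level to another? For what comes next, the level is B3LYP-D3(BJ)/def2-SVP in the gas phase and the energies are given in electronic energy, unless something else is named; a barrier is counted from the reactant at its lowest located minimum. On the energy side, keeping the structures of the saddle point and of the minima on both sides as B3LYP-D3(BJ)/def2-SVP gave them, the barrier in electronic energy above the reactant at its lowest located minimum in the gas phase is 35.5 kcal/mol at B3LYP-D3(BJ)/def2-SVP, 37.8 kcal/mol at B3LYP/def2-SVP, 34.7 kcal/mol at B3LYP-D3(BJ)/6-31G(d), 37.8 kcal/mol at M06-2X/6-31G(d), 40.4 kcal/mol at ωB97X-D/6-311+G(d,p) and 40.7 kcal/mol at ωB97X-D/def2-SVP. What does each level make of the energy between two sides that are the same compound? The geometry's own level yields a reaction energy in electronic energy between the separate, relaxed molecules of the two sides at B3LYP-D3(BJ)/def2-SVP in the gas phase that comes to -0.1 kcal/mol. With the dispersion term left out, the result is a reaction energy in electronic energy between the separate, relaxed molecules of the two sides at B3LYP/def2-SVP//B3LYP-D3(BJ)/def2-SVP in the gas phase that comes to 0.1 kcal/mol. The remaining question is how each barrier stands against that of the geometry's own level. As for the dispersion term, at B3LYP-D3(BJ)/def2-SVP, in electronic energy, the D3(BJ) dispersion term lowers the barrier, counted from the reactant at its lowest located minimum, by 2.3 kcal/mol. For the other basis set, going from B3LYP-D3(BJ)/def2-SVP to B3LYP-D3(BJ)/6-31G(d)//B3LYP-D3(BJ)/def2-SVP, in electronic energy in the gas phase, moves the barrier, counted from the reactant at its lowest located minimum, by 0.8 kcal/mol, which counts as about the same. Next in the series, going from B3LYP-D3(BJ)/def2-SVP to M06-2X/6-31G(d)//B3LYP-D3(BJ)/def2-SVP, in electronic energy in the gas phase, raises the barrier, counted from the reactant at its lowest located minimum, by 2.3 kcal/mol. Then, going from B3LYP-D3(BJ)/def2-SVP to ωB97X-D/6-311+G(d,p)//B3LYP-D3(BJ)/def2-SVP, in electronic energy in the gas phase, raises the barrier, counted from the reactant at its lowest located minimum, by 4.9 kcal/mol. Finally, going from B3LYP-D3(BJ)/def2-SVP to ωB97X-D/def2-SVP//B3LYP-D3(BJ)/def2-SVP, in electronic energy in the gas phase, raises the barrier, counted from the reactant at its lowest located minimum, by 5.2 kcal/mol.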